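`C[C:5]1=[C:6](F)[CH2:1][S:8](=O)(=O)[CH2:9]1>>C[C:5]([C:6](F)=[CH2:1])=[CH2:9].O=[S:8]=O`

`C[C:5]1=[C:6](C2CCC2)[CH2:1][S:8](=O)(=O)[CH2:9]1>>C[C:5]([C:6](C1CCC1)=[CH2:1])=[CH2:9].O=[S:8]=O`

Each of the two reactions drawn here, read from left to right, is a cheletropic loss of sulfur dioxide from a 3-sulfolene to a diene.

One change separates the two structures: the fluoro member has a fluorine atom on C6 where the cyclobutyl member has a cyclobutyl group, a four-membered carbon ring attached through one of its ring carbons. All the rest of the drawing is shared, so one account does for both. Each reactant is a five-membered ring of four carbons and one sulfur. The sulfur, S8, bears two doubly bonded oxygens and stands between the methylene carbons C1 and C9. The other two ring atoms, C5 and C6, share the ring's double bond, and C5 carries a methyl group. Two bonds break, C1-S8 and C9-S8, and the ring opens with both gone. In the drawing, C1-C6 rises to a double bond, C5-C9 rises to a double bond, and C6-C5 drops to a single bond. The changed group stays on C6, which is next to C1, one of the two carbons that lose their bond to S8. The products are sulfur dioxide, identical for both members, and a diene with the carbon chain C9, C5, C6, C1, keeping the methyl group on C5 and the varied group on C6.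

Both levels are asked on one set of geometries, optimised at B3LYP-D3(BJ)/def2-SVP; all barriers here are electronic energies in the gas phase; two barriers that lie 1.0 kcal/mol or less apart count as too close to call; both members' barriers are counted from the reactant at its lowest located minimum.

The fluoro member's barrier stands at 19.9 kcal/mol and the cyclobutyl member's at 23.0 kcal/mol at B3LYP/def2-SVP: the two lie 3.1 kcal/mol apart, and the fluoro member has the lower barrier.

The barriers at B3LYP-D3(BJ)/def2-SVP are 20.0 kcal/mol for the fluoro member and 21.0 kcal/mol for the cyclobutyl member: the two lie 1.0 kcal/mol apart, too close to call.

Between B3LYP/def2-SVP and B3LYP-D3(BJ)/def2-SVP the two barriers move by +0.1 kcal/mol (the fluoro member) and -2.0 kcal/mol (the cyclobutyl member); the cyclobutyl member's barrier less the fluoro member's makes a gap of +3.1 kcal/mol before the change and of +1.0 kcal/mol after, a move of 2.1 kcal/mol.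

Among 397 counted pairs that 293 reactions of the class form, the median size of a barrier's move is 0.7 kcal/mol, that of a gap's move 0.5 kcal/mol; 1.1 kcal/mol or less holds for eight of ten gaps; the order that is called at B3LYP/def2-SVP, in 246 pairs, stands at B3LYP-D3(BJ)/def2-SVP in 192, is turned round in none and is too close to call in 54; the count holds this pair too.

Turning to a further pair of the class, carry the gap over from B3LYP/def2-SVP to B3LYP-D3(BJ)/def2-SVP unchanged and allow 1.1 kcal/mol, which covers eight cases of ten; the barriers themselves move somewhat further: 0.7 kcal/mol in the median against 0.5 kcal/mol, less than twice as far; these numbers are on the change of level alone, not on how true either level is.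

This pair's gap moves by 2.1 kcal/mol, beyond the 1.1 kcal/mol that eight of ten keep; the pair's order, called at B3LYP/def2-SVP, comes too close to call at B3LYP-D3(BJ)/def2-SVP.

How often such an estimate holds was counted on some computed cases of the class; for further cases it may hold less often.

The barriers are better taken from ωB97M-V/def2-TZVP, which on the same geometries gives 33.9 kcal/mol for the fluoro member and 36.0 kcal/mol for the cyclobutyl member. By those values the fluoro member has the lower barrier.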